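The reactant `O=C(C(F)(F)F)[C@H:7]1[CH:2]=[CH:3][CH2:1][S:5]1(=O)=O` is a five-membered ring that holds S5, the methylene carbon C1, the ring double bond C2-C3 and the carbon C7. S5 carries two oxygen atoms. C7 carries one hydrogen and the trifluoroacetyl group, so the carbonyl carbon stands next to one of the two carbon-sulfur bonds.

What must change? C7-S5 breaks and C1-S5 breaks, and sulfur dioxide leaves as `O=S=O`. C7-C2 rises to a double bond, C3-C1 rises to a double bond, and C2-C3 drops to a single bond. What remains is the open chain `[CH2:1]=[CH:3]/[CH:2]=[CH:7]\C(=O)C(F)(F)F`, in which the ketone is joined to the end C7 of a diene. In the transition state the carbonyl group is s-cis to the forming C7-C2 double bond.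

How high should the climb be? The forecaster reasoned that loss of sulfur dioxide from a ring of this kind would be a moderately activated process. It reasoned that conjugation developing between the new double bond at C7 and the carbonyl should weaken the breaking bond at that carbon, and that this should bring the barrier somewhat below that of a ring without the substituent.

And the energy of the step as a whole? The forecaster argued that two strong carbon-sulfur bonds would be traded for a conjugated diene and a very stable small molecule. It reasoned that no entropy credit would be counted in an electronic energy, so it expected the step to be slightly uphill.

Before any value, the convention: energies are given in electronic energy at ωB97M-V/def2-TZVP//B3LYP-D3(BJ)/def2-SVP in the gas phase, unless something else is named, and a barrier is counted from the reactant at its lowest located minimum.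

With that fixed, the saddle point stands at a barrier in electronic energy above the reactant at its lowest located minimum at ωB97M-V/def2-TZVP//B3LYP-D3(BJ)/def2-SVP in the gas phase that comes to 31.1 kcal/mol. On the height of the climb, the blind forecast of 34.0 kcal/mol for the barrier in electronic energy above the reactant at its lowest located minimum at ωB97M-V/def2-TZVP//B3LYP-D3(BJ)/def2-SVP in the gas phase was 2.9 kcal/mol too high.

The two sides of the step are separated by a 10.2 kcal/mol reaction energy in electronic energy between the separate, relaxed molecules of the two sides at ωB97M-V/def2-TZVP//B3LYP-D3(BJ)/def2-SVP in the gas phase. The blind forecast of 4.0 kcal/mol for the reaction energy in electronic energy between the separate, relaxed molecules of the two sides at ωB97M-V/def2-TZVP//B3LYP-D3(BJ)/def2-SVP in the gas phase was 6.2 kcal/mol too low.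

From where else can the count begin? Following the path back from the saddle point leads to a minimum of its own, and from there the calculation gives a barrier in electronic energy above the minimum at the reactant end of the path at ωB97M-V/def2-TZVP//B3LYP-D3(BJ)/def2-SVP in the gas phase that comes to 31.1 kcal/mol.

What do other levels make of the same geometries? Side by side, on the geometries optimised at B3LYP-D3(BJ)/def2-SVP, the saddle point's and those of the minima on both sides, the barrier in electronic energy above the reactant at its lowest located minimum in the gas phase comes to 16.4 kcal/mol at B3LYP-D3(BJ)/def2-SVP, 18.5 kcal/mol at B3LYP/6-31G(d), 18.7 kcal/mol at B3LYP-D3(BJ)/6-31G(d), 28.6 kcal/mol at M06-2X/def2-TZVP and 31.1 kcal/mol at ωB97M-V/def2-TZVP. Against the level of the geometry itself, in electronic energy in the gas phase, the change from B3LYP-D3(BJ)/def2-SVP to B3LYP/6-31G(d)//B3LYP-D3(BJ)/def2-SVP raises the barrier, counted from the reactant at its lowest located minimum, by 2.1 kcal/mol. With the dispersion term kept, in electronic energy in the gas phase, the change from B3LYP-D3(BJ)/def2-SVP to B3LYP-D3(BJ)/6-31G(d)//B3LYP-D3(BJ)/def2-SVP raises the barrier, counted from the reactant at its lowest located minimum, by 2.3 kcal/mol. For the third of these levels, in electronic energy in the gas phase, the change from B3LYP-D3(BJ)/def2-SVP to M06-2X/def2-TZVP//B3LYP-D3(BJ)/def2-SVP raises the barrier, counted from the reactant at its lowest located minimum, by 12.2 kcal/mol.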